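`Cl[C:6]([CH:7]=[CH2:2])=[CH2:8].O=C(C(F)(F)F)[CH:1]=[CH2:9]`

Notes to self on what "the barrier" of this cycloaddition means. The ring where everything changes runs C1, C2, C7, C6, C8, C9: six reacting atoms, and the saddle point is endo with the diene s-cis. The diene is `Cl[C:6]([CH:7]=[CH2:2])=[CH2:8]`, with chlorine on C6. The other partner is `O=C(C(F)(F)F)[CH:1]=[CH2:9]`, with the trifluoroacetyl group on C1. Reading the drawn structures: C2-C1 forms and C8-C9 forms. C2-C7, C6-C8 and C1-C9 each drop to a single bond. C7-C6 rises to a double bond. The product `O=C([C@@H]1CC=C(Cl)CC1)C(F)(F)F` is a cyclohexene that keeps chlorine on the new double bond.

How high is the climb to that saddle point? And from which starting point is it counted, and with which method on the same geometries? These questions need a convention. For these notes, energies are given in electronic energy at ωB97M-V/def2-TZVP//B3LYP-D3(BJ)/def2-SVP in the gas phase, unless something else is named, and a barrier is counted from the separated molecules.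

Under that convention the calculation gives a barrier of 12.7 kcal/mol in electronic energy above the separated molecules at ωB97M-V/def2-TZVP//B3LYP-D3(BJ)/def2-SVP in the gas phase.

Starting point of the count. Which other zero is there for two molecules that meet on the way to the ring? For that other zero I get a barrier of 14.2 kcal/mol in electronic energy above the complex of the two partners at ωB97M-V/def2-TZVP//B3LYP-D3(BJ)/def2-SVP in the gas phase. How far apart do the two zeros lie at the level of the geometry itself? There, counted from the complex of the two partners the barrier in electronic energy at B3LYP-D3(BJ)/def2-SVP in the gas phase is 3.6 kcal/mol higher than counted from the separated molecules. Keep basis-set superposition in mind: with a double-zeta basis, partners that sit close use each other's basis functions, so the complex and the saddle point both come out a few kcal/mol too low relative to the separated molecules.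

Level of theory. What do other methods make of the same structures? Side by side: with the saddle point and the minima on both sides kept as optimised at B3LYP-D3(BJ)/def2-SVP, the barrier in electronic energy above the separated molecules in the gas phase comes to 5.1 kcal/mol at B3LYP-D3(BJ)/def2-SVP, 9.6 kcal/mol at M06-2X/6-311+G(d,p), 8.3 kcal/mol at M06-2X/6-31G(d) and 12.7 kcal/mol at ωB97M-V/def2-TZVP. As shifts against the geometry's own level, set against B3LYP-D3(BJ)/def2-SVP, M06-2X/6-31G(d)//B3LYP-D3(BJ)/def2-SVP raises the barrier, counted from the separated molecules, by 3.2 kcal/mol, both in electronic energy in the gas phase. With the other basis, set against B3LYP-D3(BJ)/def2-SVP, M06-2X/6-311+G(d,p)//B3LYP-D3(BJ)/def2-SVP raises the barrier, counted from the separated molecules, by 4.5 kcal/mol, both in electronic energy in the gas phase.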